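`C[C:3]([CH:6]=[CH2:9])=[CH2:2].c1csc([CH:8]=[O:5])c1>>C[C:3]1=[CH:6][CH2:9][C@H:8](c2cccs2)[O:5][CH2:2]1`

`F[C:3]([CH:6]=[CH2:9])=[CH2:2].c1csc([CH:8]=[O:5])c1>>F[C:3]1=[CH:6][CH2:9][C@H:8](c2cccs2)[O:5][CH2:2]1`

The two reactions drawn here belong to one class: read from left to right, each is a hetero-Diels-Alder reaction of a diene with a heterodienophile.

The aldehyde partner is the same in the methyl member and the fluoro member: a thiophene ring with a formyl group on a ring carbon next to sulfur, C8 being the formyl carbon and O5 its oxygen. The other partner in each member is a four-carbon diene, with methylene carbons C2 and C9 at its ends and C3 and C6 inside the chain. In both members two bonds form, C9-C8 and C2-O5, joining the carbonyl carbon to one end of the diene and the carbonyl oxygen to the other. Nothing is cleaved outright: C8-O5, C3-C2 and C9-C6 each drop to a single bond, and C6-C3 rises to a double bond. The one group that is changed stands on C3: a methyl group in the methyl member, a fluorine atom in the fluoro member. C3 forms no new bond of its own; it is directly attached to C2, one of the atoms that gains a bond. Each product is a dihydropyran, a six-membered ring of C2, C3, C6, C9, C8 and O5. The thiophene ring stands on C8, and the varied group stays on C3, now doubly bonded to C6.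

The zero of both barriers is the separated molecules; one set of geometries, from the gas phase, serves both media; gaps of 1.0 kcal/mol or less are left uncalled; the kind of energy and the level stay the same throughout: electronic energy, at B3LYP-D3(BJ)/def2-SVP.

The methyl member's barrier stands at 22.7 kcal/mol and the fluoro member's at 25.5 kcal/mol in the gas phase: the two lie 2.8 kcal/mol apart, and the methyl member has the lower barrier.

The barriers in a conductor-like polarizable continuum model of acetonitrile are 24.4 kcal/mol for the methyl member and 26.9 kcal/mol for the fluoro member; the methyl member's is the lower by 2.5 kcal/mol.

With the change of medium the methyl member's barrier moves by +1.7 kcal/mol and the fluoro member's by +1.4 kcal/mol; taken as the fluoro member's barrier less the methyl member's, the gap is +2.8 kcal/mol in the gas phase and +2.5 kcal/mol in the conductor-like model of acetonitrile, a move of 0.3 kcal/mol.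

Across 501 counted pairs of 513 reactions in this class, barriers move by 0.9 kcal/mol in the median, gaps by 0.6 kcal/mol, each taken without its sign; in eight of ten pairs the gap moves by 1.3 kcal/mol at most; 350 of the pairs have a gap that is called in the gas phase: in the conductor-like model of acetonitrile the order is kept in 322 of these, turned round in none and too close to call in 28; the count takes in this pair too.

Should a further pair of this class come up, the gap in the conductor-like model of acetonitrile is usually found within 1.3 kcal/mol of the gap in the gas phase; the barriers themselves move somewhat further: 0.9 kcal/mol in the median against 0.6 kcal/mol, less than twice as far; none of these numbers says how accurate the continuum model is.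

Worked on this pair: a move of 0.3 kcal/mol, within the allowance of 1.3 kcal/mol; the order of the two holds, with the methyl member the lower in the gas phase as in the conductor-like model of acetonitrile.

How often such an estimate holds was counted on some computed cases of the class; for further cases it may hold less often.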